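`CC(C)O[C@:9]1(C)[CH:7]=[CH:6][O:5]1>>CC(C)O/[C:9](C)=[CH:7]/[CH:6]=[O:5]`

`CC(C)(C)[C@:9]1(C)[CH:7]=[CH:6][O:5]1>>CC(C)(C)/[C:9](C)=[CH:7]/[CH:6]=[O:5]`

The two reactions shown share their class: either one, taken from left to right as drawn, is a four-electron ring opening of a 2H-oxete.

The single change between the two structures is the group on C9: an isopropoxy group, joined through its oxygen, in the isopropoxy member, and a tert-butyl group, joined through its central carbon, in the tert-butyl member. The left-hand side of each reaction is a four-membered ring with one oxygen and one carbon-carbon double bond. Its ring atoms run O5, C6, C7, C9, and the double bond joins C6 and C7. The right-hand side of each is an open chain ending in an aldehyde. In both members O5-C9 breaks, so the ring is gone. O5-C6 rises to a double bond, C7-C9 rises to a double bond, and C6-C7 drops to a single bond. The changed group sits directly on C9, an atom whose bonds change: on the left-hand side C9 is the ring carbon bonded to O5, and on the right-hand side it is one end of the C7-C9 double bond.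

The reaction energies compared are electronic ones, for the gas phase; reactants and products keep the structures optimised at B3LYP-D3(BJ)/def2-SVP, at whichever level their energy is computed; right-hand side less left-hand side, taken between the reactant and the product, each at its lowest located minimum: that is either member's reaction energy; which member has the lower, that is the more negative, reaction energy is said only for differences above 1.0 kcal/mol.

At B3LYP/def2-SVP, -30.5 kcal/mol is computed as the reaction energy of the isopropoxy member, -26.3 kcal/mol as that of the tert-butyl member: the isopropoxy member is lower in reaction energy by 4.2 kcal/mol.

The reaction energies at B3LYP-D3(BJ)/def2-SVP are -30.5 kcal/mol (the isopropoxy member) and -25.8 kcal/mol (the tert-butyl member): a difference of 4.7 kcal/mol, and the isopropoxy member lies lower.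

The difference, the tert-butyl member's reaction energy less the isopropoxy member's, is what a formal exchange would cost or give: the tert-butyl member's reaction forwards together with the isopropoxy member's backwards.

Putting B3LYP-D3(BJ)/def2-SVP in place of B3LYP/def2-SVP shifts the isopropoxy member's reaction energy by 0.0 kcal/mol and the tert-butyl member's by +0.5 kcal/mol; that takes the difference from +4.2 kcal/mol to +4.7 kcal/mol: a change of 0.5 kcal/mol.

From 263 reactions of this class 367 pairs were formed and counted: one reaction energy shifts by 0.6 kcal/mol and a pair's difference by 0.3 kcal/mol (median sizes); in eight pairs out of ten the difference changes by 0.6 kcal/mol at most; a lower member is named at B3LYP/def2-SVP in 309 pairs; at B3LYP-D3(BJ)/def2-SVP that member stays lower in 296, gives way in none, and the call is too close in 13; this pair was itself counted for the class.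

For one more pair from the class, carry the difference at B3LYP/def2-SVP over unchanged; eight times out of ten the difference at B3LYP-D3(BJ)/def2-SVP lies within 0.6 kcal/mol of that; the lower member stays the lower in 296 of 309 pairs that can be ranked; one reaction energy alone shifts by 0.6 kcal/mol in the median, at least double the 0.3 kcal/mol of a difference; agreement between the two settings is counted; the accuracy of either level is a separate matter.

In this pair the difference changes by 0.5 kcal/mol, within the rule's 0.6 kcal/mol; the isopropoxy member stays the lower member, at B3LYP/def2-SVP and at B3LYP-D3(BJ)/def2-SVP.

How often such an estimate holds was counted on some computed cases of the class; for further cases it may hold less often.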